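`N#C[C:10]1=[C:6](C#N)[C@@H:5]2[CH2:2][CH2:11][C@H:7]1[CH:4]=[C:8]2c1ncco1`

What happens to C5-C2 and C7-C11 in `N#C[C:10]1=[C:6](C#N)[C@@H:5]2[CH2:2][CH2:11][C@H:7]1[CH:4]=[C:8]2c1ncco1>>N#C[c:10]1[c:6](C#N)[cH:5][c:8](-c2ncco2)[cH:4][cH:7]1.[CH2:2]=[CH2:11]`, and what takes their place?

The step drawn here, read from left to right, is a retro-Diels-Alder loss of an alkene from a bicyclooctadiene to an arene.

C5-C2 and C7-C11 are the two bonds that break, and no pair of atoms that stands apart in the reactant becomes bonded in the products. C5 and C7 are the bridgeheads of the reactant, each carrying one hydrogen, and three bridges of two carbons span them. One bridge is C2 and C11, two methylene carbons joined by a single bond. The second is C6 and C10, joined by a double bond, with a cyano group on each carbon. The third is C8 and C4, also joined by a double bond: C8 is bonded to C5 and carries an oxazole ring, attached through the ring carbon between oxygen and nitrogen, while C4 is bonded to C7 and carries a hydrogen. With C5-C2 and C7-C11 gone, C11-C2 rises to a double bond, and these two carbons become ethene, the second product. The six-membered ring of C5, C6, C10, C7, C4 and C8 is the benzene ring of the first product. In that ring, C5-C6, C5-C8, C10-C7 and C7-C4, drawn single in the reactant, gain double-bond character. C6-C10 and C4-C8, drawn double in the reactant, are ring bonds of the arene. On the benzene ring, C5 lies between the cyano-bearing C6 and the oxazole-bearing C8.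

Each reaction energy is taken between the separate, relaxed molecules of the two sides; the energies are electronic, in the gas phase; the geometries come from B3LYP-D3(BJ)/def2-SVP and stay the same at both levels.

At B3LYP-D3(BJ)/def2-SVP this step's reaction energy is 5.1 kcal/mol; at B3LYP-D3(BJ)/def2-TZVP it is -0.9 kcal/mol: a shift of -6.0 kcal/mol; the reaction energy's sign turns between the two levels.

For this class (149 counted steps), shifts run from -6.6 kcal/mol to -5.8 kcal/mol in eight cases of ten, with a median of -6.1 kcal/mol; among those counted, this step lies inside that span.

For a further step of this class, the class's rule gives its reaction energy at B3LYP-D3(BJ)/def2-TZVP as the one at B3LYP-D3(BJ)/def2-SVP less 6.1 kcal/mol, allowing 0.5 kcal/mol (how far the span above reaches from its median); that margin is on the change of level alone.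

For this step the rule yields 5.1 kcal/mol less 6.1 kcal/mol, that is -1.0 kcal/mol, where B3LYP-D3(BJ)/def2-TZVP gives -0.9 kcal/mol; 0.1 kcal/mol apart, inside the margin. With the geometries unchanged, a better level, ωB97M-V/def2-TZVP, gives this step a reaction energy of +7.7 kcal/mol. In electronic energy the step is therefore uphill, not downhill.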